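`FC(F)(F)[C:4]#[C:5]C(F)(F)F.C[B:8](C)[Cl:2]`

Each of the two carbons of the triple bond, C4 and C5, carries a trifluoromethyl group, so the two ends of the alkyne are alike as drawn. The other molecule has a boron atom, B8, bearing two methyl groups and one chlorine, Cl2. The reaction as drawn is `FC(F)(F)[C:4]#[C:5]C(F)(F)F.C[B:8](C)[Cl:2]>>C[B:8](C)/[C:4](C(F)(F)F)=[C:5](/C(F)(F)F)[Cl:2]`.

The step drawn here, read from left to right, is a haloboration of an alkyne, boron and the halogen adding to one side over four centres.

Which bonds change? Boron ends up on C4 and chlorine on C5, so two bonds form, C4-B8 and C5-Cl2, and one breaks, B8-Cl2. C4-C5 is drawn triple on the left and double on the right. The methyl groups stay on boron and the trifluoromethyl groups stay on their carbons.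

How high is the barrier on the way from one side to the other, and how far does that number differ from level to level? The saddle point and the minima on both sides were optimised at B3LYP-D3(BJ)/def2-SVP, and every other level named below is a single point on those geometries. Energies are given in electronic energy at B3LYP-D3(BJ)/def2-SVP in the gas phase and a barrier is counted from the separated molecules, unless something else is named.

What does leaving the geometry's own level do to the barrier? Take the levels one after another. Going from B3LYP-D3(BJ)/def2-SVP to B3LYP/6-31G(d)//B3LYP-D3(BJ)/def2-SVP, in electronic energy in the gas phase, raises the barrier, counted from the separated molecules, by 8.4 kcal/mol.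

What does the dispersion term do at the geometry's own level? At B3LYP-D3(BJ)/def2-SVP, in electronic energy, the D3(BJ) dispersion term lowers the barrier, counted from the separated molecules, by 8.5 kcal/mol.

Two levels with other functionals in their names are still open. Going from B3LYP-D3(BJ)/def2-SVP to ωB97M-V/def2-TZVP//B3LYP-D3(BJ)/def2-SVP, in electronic energy in the gas phase, raises the barrier, counted from the separated molecules, by 3.8 kcal/mol. And at the remaining level, going from B3LYP-D3(BJ)/def2-SVP to ωB97X-D/6-311+G(d,p)//B3LYP-D3(BJ)/def2-SVP, in electronic energy in the gas phase, raises the barrier, counted from the separated molecules, by 6.0 kcal/mol.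

What are the barriers themselves, in the same order of levels? The geometry's own level comes in with a barrier that comes to 17.4 kcal/mol above the separated molecules, in electronic energy at B3LYP-D3(BJ)/def2-SVP in the gas phase. Then comes a barrier that comes to 25.8 kcal/mol above the separated molecules, in electronic energy at B3LYP/6-31G(d)//B3LYP-D3(BJ)/def2-SVP in the gas phase. The next is a barrier that comes to 25.9 kcal/mol above the separated molecules, in electronic energy at B3LYP/def2-SVP//B3LYP-D3(BJ)/def2-SVP in the gas phase. After it stands a barrier that comes to 21.2 kcal/mol above the separated molecules, in electronic energy at ωB97M-V/def2-TZVP//B3LYP-D3(BJ)/def2-SVP in the gas phase. The series closes with a barrier that comes to 23.4 kcal/mol above the separated molecules, in electronic energy at ωB97X-D/6-311+G(d,p)//B3LYP-D3(BJ)/def2-SVP in the gas phase.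

How far apart do the two sides of the step lie in energy, and what does each level say of that? Starting again from the geometry's own level, the calculation has a reaction energy that comes to -21.3 kcal/mol between the separate, relaxed molecules of the two sides, in electronic energy at B3LYP-D3(BJ)/def2-SVP in the gas phase. Then comes a reaction energy that comes to -13.5 kcal/mol between the separate, relaxed molecules of the two sides, in electronic energy at B3LYP/6-31G(d)//B3LYP-D3(BJ)/def2-SVP in the gas phase. The next is a reaction energy that comes to -13.3 kcal/mol between the separate, relaxed molecules of the two sides, in electronic energy at B3LYP/def2-SVP//B3LYP-D3(BJ)/def2-SVP in the gas phase. After it stands a reaction energy that comes to -18.5 kcal/mol between the separate, relaxed molecules of the two sides, in electronic energy at ωB97M-V/def2-TZVP//B3LYP-D3(BJ)/def2-SVP in the gas phase. The series closes with a reaction energy that comes to -17.9 kcal/mol between the separate, relaxed molecules of the two sides, in electronic energy at ωB97X-D/6-311+G(d,p)//B3LYP-D3(BJ)/def2-SVP in the gas phase.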